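Which bonds change in the step `CC(=O)/[CH:8]=[S+:4]/[O-:5].C[C:2](C)=[CH:1]CC#N>>CC(=O)[C@H:8]1[S:4][O:5][C:2](C)(C)[C@@H:1]1CC#N`, where partner A is `CC(=O)/[CH:8]=[S+:4]/[O-:5]`, which bears S4, O5 and C8, and partner B is `C[C:2](C)=[CH:1]CC#N`, which bears C1 and C2, what does its transition state look like, and how high is the barrier?

The calculation places the HOMO of partner A at -7.4 eV at B3LYP-D3(BJ)/def2-SVP and the LUMO of partner A at -3.4 eV at B3LYP-D3(BJ)/def2-SVP. On the other side stand the HOMO of partner B at -7.1 eV at B3LYP-D3(BJ)/def2-SVP and the LUMO of partner B at -0.1 eV at B3LYP-D3(BJ)/def2-SVP. Two pairings of a filled with an empty orbital are open, so which one has the narrower gap? The gap from the HOMO of partner A to the LUMO of partner B at B3LYP-D3(BJ)/def2-SVP, 7.3 eV, is larger than the gap from the HOMO of partner B to the LUMO of partner A at B3LYP-D3(BJ)/def2-SVP, 3.7 eV.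

The step drawn here, read from left to right, is a 1,3-dipolar cycloaddition of a sulfine (a thiocarbonyl oxide) to an alkene. This sulfine has two forms, and this step starts from the one with the larger group on carbon across from the oxygen; its barrier and reaction energy count from that form alone.

Now to the drawing. In the first molecule, C8 carries the acetyl group and a hydrogen and is doubly bonded to S4, which carries O5. In the alkene, C2 carries two methyl groups, and C1 carries a hydrogen and the cyanomethyl group. Two bonds form, C8-C1 and O5-C2, and the product holds a ring of five atoms: C8, S4, O5, C2 and C1. C8-S4 drops to a single bond, and C1-C2 drops to a single bond.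

At the saddle point itself, how long are the two new bonds? The structure is exo, with the acetyl carbonyl group s-trans to the reacting C8-S4 double bond, and has lengths of 2.21 Å for C8-C1 and 2.29 Å for O5-C2 at the transition state. From here on, the charges are IAO charges and the bond orders are of Wiberg's kind, in the IAO basis, at B3LYP-D3(BJ)/def2-SVP. How far has each new bond come? C8-C1 stands at 38% of its change in bond order at the transition state, and O5-C2 stands at 27% of its change in bond order. The two forming bonds have made 33% of their change in bond order on average. Inside the partners, the optimised structure has C8-S4 with a bond order of 1.28, C1-C2 with a bond order of 1.45 and S4-O5 with a bond order of 1.16.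

Where does this point lie on the path, and does the path pass through any further stage? The saddle point is early, and the path runs in one stage.

How high is the barrier? Here the level is ωB97M-V/def2-TZVP//B3LYP-D3(BJ)/def2-SVP in the gas phase, energies are told in electronic energy and a barrier is measured from the separated molecules, save where something else is named. The calculation gives a barrier that comes to 15.3 kcal/mol in electronic energy above the separated molecules at ωB97M-V/def2-TZVP//B3LYP-D3(BJ)/def2-SVP in the gas phase.

What does it cost to bend each partner into shape, and what does their contact pay back? The 14.4 kcal/mol of electronic energy to distort partner A, the 9.5 kcal/mol of electronic energy to distort partner B and the electronic interaction energy of -19.6 kcal/mol between them add up to the barrier of 4.3 kcal/mol in electronic energy above the separated molecules at B3LYP-D3(BJ)/def2-SVP in the gas phase.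

Where does the step end? It closes with a reaction energy of -40.8 kcal/mol in electronic energy between the separate, relaxed molecules of the two sides at ωB97M-V/def2-TZVP//B3LYP-D3(BJ)/def2-SVP in the gas phase.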